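`C=N[CH:7]([OH:2])[CH:8](C)[CH:3]=[O:5]`

Six atoms form the ring in which the bonds change at the saddle point: O2, H2, O5, C3, C8 and C7. In the reactant `C=N[CH:7]([OH:2])[CH:8](C)[CH:3]=[O:5]` the hydroxyl group, O2 with H2, stands on C7, which also bears the imine nitrogen. C7 is joined to C8, the carbon that carries a methyl group and the aldehyde carbon C3 with its oxygen O5. The step hands H2 across to the aldehyde oxygen and cuts the carbon chain. The O2-H2 bond breaks and the O5-H2 bond forms. The C8-C7 bond breaks, so the molecule falls into two fragments. C7-O2 rises to a double bond, which gives `C=NC=O`. C3-C8 rises to a double bond and C3-O5 drops to a single bond, which gives the enol `C/C=C/O`. The whole change reads `C=N[CH:7]([OH:2])[CH:8](C)[CH:3]=[O:5]>>C/[CH:8]=[CH:3]/[OH:5].C=N[CH:7]=[O:2]`.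

The saddle point and the minima on both sides of it were optimised at B3LYP-D3(BJ)/def2-SVP in the gas phase, and every other level enters as a single point on those geometries. Two questions are open. How high is the barrier at the level of the geometries? How much does that number move when the level changes while the geometries stay as they are?

A convention comes before any energy: energies are given in electronic energy at B3LYP-D3(BJ)/def2-SVP in the gas phase, unless something else is named, and a barrier is counted from the minimum at the reactant end of the path. For the level of the geometries the calculation gives a barrier of 29.9 kcal/mol in electronic energy above the minimum at the reactant end of the path at B3LYP-D3(BJ)/def2-SVP in the gas phase. With the same functional and basis set but the dispersion term left off, the calculation gives a barrier of 30.1 kcal/mol in electronic energy above the minimum at the reactant end of the path at B3LYP/def2-SVP//B3LYP-D3(BJ)/def2-SVP in the gas phase. With the other functional and its basis set it gives a barrier of 33.0 kcal/mol in electronic energy above the minimum at the reactant end of the path at M06-2X/def2-TZVP//B3LYP-D3(BJ)/def2-SVP in the gas phase.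

What lies at the far end of the path, where the two fragments stand side by side? There the calculation gives a reaction energy of 12.3 kcal/mol in electronic energy between the minima at the two ends of the path at B3LYP-D3(BJ)/def2-SVP in the gas phase. The level with the dispersion term left off yields a reaction energy of 9.7 kcal/mol in electronic energy between the minima at the two ends of the path at B3LYP/def2-SVP//B3LYP-D3(BJ)/def2-SVP in the gas phase. The other functional yields a reaction energy of 15.1 kcal/mol in electronic energy between the minima at the two ends of the path at M06-2X/def2-TZVP//B3LYP-D3(BJ)/def2-SVP in the gas phase.

The shifts of the barrier against the level of the geometries come in the same order of levels. According to the calculation, going from B3LYP-D3(BJ)/def2-SVP to B3LYP/def2-SVP//B3LYP-D3(BJ)/def2-SVP, in electronic energy in the gas phase, moves the barrier, counted from the minimum at the reactant end of the path, by 0.2 kcal/mol, which counts as about the same. For the other functional, going from B3LYP-D3(BJ)/def2-SVP to M06-2X/def2-TZVP//B3LYP-D3(BJ)/def2-SVP, in electronic energy in the gas phase, raises the barrier, counted from the minimum at the reactant end of the path, by 3.1 kcal/mol.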